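Which bonds have to be made and broken in `N#C[C-:7]([N+:2](C1CC1)=[CH2:1])[C:8](C1CC1)=[O:4]>>N#C[C:7]1=[C:8](C2CC2)[O:4][CH2:1][N:2]1C1CC1`? C1-O4 is the one new bond, and no bond breaks outright. C8-O4 drops to a single bond, N2-C1 drops to a single bond as well, and C7-C8 rises to a double bond. The reactant is an open chain of these atoms: O4 is double-bonded to C8, C8 is joined to C7, C7 to N2, and N2 is double-bonded to the methylene end C1. N2 bears the formal positive charge and a cyclopropyl group, C7 bears the formal negative charge and the cyano group, and C8 bears the other cyclopropyl group. O4 and C1 are the two ends of the chain, so joining them closes a five-membered ring in the product.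

The step drawn here, read from left to right, is a ring closure of an acyl azomethine ylide to a 4-oxazoline.

The saddle point and the minima on both sides were optimised at B3LYP-D3(BJ)/def2-SVP in the gas phase, and every other level here is a single point on those geometries. Two questions stay open. How high is the barrier to this closure at each level, and how far does the number differ from one level to the next? What reaction energy goes with it at each level? The discussion stays with this one saddle point and these levels. Unless the sentence names something else, read every energy as electronic energy at B3LYP-D3(BJ)/def2-SVP in the gas phase and every barrier as measured from the reactant at its lowest located minimum.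

The shifts come ahead of the barriers themselves, each set against the level of the geometry. Set against B3LYP-D3(BJ)/def2-SVP, ωB97X-D/def2-SVP//B3LYP-D3(BJ)/def2-SVP lowers the barrier, counted from the reactant at its lowest located minimum, by 1.1 kcal/mol; both barriers are in electronic energy in the gas phase. The next level differs from that one in its basis set alone. Set against B3LYP-D3(BJ)/def2-SVP, ωB97X-D/def2-TZVP//B3LYP-D3(BJ)/def2-SVP moves the barrier, counted from the reactant at its lowest located minimum, by 0.9 kcal/mol: the two values count as about the same; both barriers are in electronic energy in the gas phase. The remaining level differs from the one just named in its functional alone. Set against B3LYP-D3(BJ)/def2-SVP, ωB97M-V/def2-TZVP//B3LYP-D3(BJ)/def2-SVP lowers the barrier, counted from the reactant at its lowest located minimum, by 1.8 kcal/mol; both barriers are in electronic energy in the gas phase.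

Now the barriers, in the same order of levels, opening with the level of the geometry. The ring closure meets a barrier of 9.7 kcal/mol at B3LYP-D3(BJ)/def2-SVP in the gas phase, in electronic energy, above the reactant at its lowest located minimum. Next stands a barrier of 8.6 kcal/mol at ωB97X-D/def2-SVP//B3LYP-D3(BJ)/def2-SVP in the gas phase, in electronic energy, above the reactant at its lowest located minimum. Then comes a barrier of 8.8 kcal/mol at ωB97X-D/def2-TZVP//B3LYP-D3(BJ)/def2-SVP in the gas phase, in electronic energy, above the reactant at its lowest located minimum. The series closes with a barrier of 7.9 kcal/mol at ωB97M-V/def2-TZVP//B3LYP-D3(BJ)/def2-SVP in the gas phase, in electronic energy, above the reactant at its lowest located minimum.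

The reaction energies take the same order of levels. The step from the open chain to the ring comes with a -4.4 kcal/mol reaction energy at B3LYP-D3(BJ)/def2-SVP in the gas phase, in electronic energy, between the reactant and the product, each at its lowest located minimum. Next stands a -9.7 kcal/mol reaction energy at ωB97X-D/def2-SVP//B3LYP-D3(BJ)/def2-SVP in the gas phase, in electronic energy, between the reactant and the product, each at its lowest located minimum. Then comes a -9.4 kcal/mol reaction energy at ωB97X-D/def2-TZVP//B3LYP-D3(BJ)/def2-SVP in the gas phase, in electronic energy, between the reactant and the product, each at its lowest located minimum. The series closes with a -10.6 kcal/mol reaction energy at ωB97M-V/def2-TZVP//B3LYP-D3(BJ)/def2-SVP in the gas phase, in electronic energy, between the reactant and the product, each at its lowest located minimum.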